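In `[CH:9]#[N+:1][NH-:5].C1CC1[CH:3]=[CH2:8]>>C1CC1[C@@H:3]1[NH:5][N:1]=[CH:9][CH2:8]1`, the alkene carries a cyclopropyl group on C3 and two hydrogens on C8, and the other molecule carries one hydrogen on each of its end atoms, C9 and N5, with N1 between them. The step drawn here, read from left to right, is a 1,3-dipolar cycloaddition of a nitrile imine to an alkene. N1 bears a formal positive charge and N5 a formal negative charge; the product bears no formal charge. Two bonds form: C9-C8 joins the carbon end of the one molecule to the methylene end of the alkene, and N5-C3 joins the nitrogen end to the carbon with the cyclopropyl group. C8-C3 drops to a single bond. C9-N1, drawn triple in the reactant, is drawn double in the product. The product is a five-membered ring of three carbons and two nitrogens, and C3 is drawn in it as a stereocentre of one configuration. Each barrier stands above the separated molecules; no structure was relaxed in a solvent model: each such model acts on the gas-phase geometries as they are; every barrier here is an electronic energy at B3LYP-D3(BJ)/def2-SVP. For this step a barrier of 4.6 kcal/mol in the gas phase stands beside one of 7.3 kcal/mol in a conductor-like polarizable continuum model of acetonitrile; the shift with the change of medium is +2.7 kcal/mol. Among the steps counted for the class, 217 in all, eight of ten shifts lie from +1.4 kcal/mol to +3.0 kcal/mol, around a median of +2.2 kcal/mol; this step, itself counted, lies within that span. As for a further step of this class, the estimate of the barrier in the conductor-like model of acetonitrile is the value in the gas phase plus 2.2 kcal/mol, the margin being 0.8 kcal/mol, the span's greatest distance from the median; the margin speaks of the shift alone and leaves open whether the continuum model is right. For the step at hand, 4.6 kcal/mol plus 2.2 kcal/mol gives 6.8 kcal/mol, and the calculation in the conductor-like model of acetonitrile has 7.3 kcal/mol; the gap, 0.5 kcal/mol, lies inside the margin; with nothing added the gap would be 2.7 kcal/mol.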